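What sits at the reacting atoms in `CC(=O)O[C:1]([CH:9]=[O:8])=[C:4](C)[CH3:7]>>CC(=O)O/[C:1](=[CH:9]/[OH:8])[C:4](C)=[CH2:7]`?

As drawn, from left to right, this step is a [1,5] sigmatropic shift of hydrogen from a methyl group, cis to the carbonyl group, to the oxygen of an enone or enal, giving a dienol.

The reactant `CC(=O)O[C:1]([CH:9]=[O:8])=[C:4](C)[CH3:7]` has a carbon-carbon double bond between C1 and C4. C1 bears an acetoxy group, attached through its ester oxygen, and the formyl carbon C9. C9 bears one hydrogen and is double-bonded to O8. C4 bears two methyl groups; one of them is C7, and H7 is one of its three hydrogens. The chain through C4, C1 and C9 links C7, the carbon that gives up H7, to O8, the oxygen that takes it.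

Which bonds change along that chain? H7-C7 breaks and H7-O8 forms. C7-C4 rises to a double bond, C4-C1 drops to a single bond, C1-C9 rises to a double bond, and C9-O8 drops to a single bond.

What is new in the product `[CH2:7]=[C:4](C)/[C:1](=[CH:9]\[OH:8])OC(C)=O`? O8 now bears the former H7 as a hydroxyl group on C9, and C7 is a methylene end on C4.

Gas phase, electronic energies, barriers from the reactant at its lowest located minimum; the geometries come from B3LYP-D3(BJ)/def2-SVP.

-0.5 kcal/mol: by so much this step's barrier moves from B3LYP/def2-SVP, 29.5 kcal/mol, to B3LYP-D3(BJ)/def2-SVP, 29.0 kcal/mol.

That move has a median of -0.3 kcal/mol in its class (225 steps computed alike) and runs from -0.6 kcal/mol to +0.2 kcal/mol in eight of ten: this step lies inside that span.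

A small median move, -0.3 kcal/mol: the allowance is what to mind; take what B3LYP/def2-SVP gives for the barrier of a next step computed alike, add the class's median, and the result estimates the B3LYP-D3(BJ)/def2-SVP barrier within an allowance of 0.5 kcal/mol: in eight of ten cases or more a counted step stayed within the allowance.

If nothing is added, this step's barrier at B3LYP/def2-SVP is 0.5 kcal/mol off the one at B3LYP-D3(BJ)/def2-SVP; the sum comes to 29.2 kcal/mol with the median, 0.2 kcal/mol away: within the allowance.

This step belongs to the 225 steps counted.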